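Which bonds change in the step `C[C:2](=[O:8])/[CH:6]=[CH:9]\[O:5][SiH2:7]c1ccc(C#N)cc1>>C/[C:2]([O:8][SiH2:7]c1ccc(C#N)cc1)=[CH:6]/[CH:9]=[O:5]`, and what margin belongs on the barrier of a further reaction of its class? O8-Si7 has to be made and O5-Si7 has to be broken. The step drawn here, read from left to right, is a 1,5-shift of a silyl group between the two oxygens of a silyl enol ether of a 1,3-dicarbonyl compound.

The reactant `C[C:2](=[O:8])/[CH:6]=[CH:9]\[O:5][SiH2:7]c1ccc(C#N)cc1` holds an open chain of five atoms running from one oxygen to the other: O5, C9, C6, C2, O8. At one end, O8 is the carbonyl oxygen of a ketone: it is doubly bonded to C2, and C2 also bears a methyl group and C6. C6 and C9 carry one hydrogen each and are joined by a double bond, drawn with C2 and O5 on the same side of it. At the other end, O5, the enol ether oxygen, stands on C9 and is singly bonded to Si7. Si7 carries two hydrogens and a benzene ring, and on that ring a cyano group stands para to silicon. Si7 has four bonds on each side of the step: two to hydrogen, one to the ring and one to oxygen. Both structures are neutral, and they are isomers.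

Along the chain, C2-C6 rises to a double bond and C9-O5 rises to a double bond. O8-C2 drops to a single bond and C6-C9 drops to a single bond.

The product `C/[C:2](=[CH:6]/[CH:9]=[O:5])[O:8][SiH2:7]c1ccc(C#N)cc1` has the new O8-Si7 bond and a new double bond between C2 and C6, drawn with O8 and C9 on the same side of it. C2 now bears O8 as a silyl ether oxygen, and C9 is now an aldehyde carbon with O5 as its carbonyl oxygen.

Both barriers count from the reactant at its lowest located minimum, at B3LYP-D3(BJ)/def2-SVP, with geometries and harmonic frequencies of that level, as an ideal gas at 298.15 K and 1 atm; in this class one molecule passes through the saddle point. A Gibbs free energy of activation adds to the electronic barrier the changes in zero-point energy, thermal enthalpy and, times minus the temperature, entropy. The barrier goes from 4.6 kcal/mol in electronic energy to 6.2 kcal/mol in free energy: by +1.6 kcal/mol. The entropy term alone comes to +2.4 kcal/mol: a single molecule keeps its translation and nearly all its rotation on the way to the saddle point. In the 106 reactions counted for this class the median correction is +1.2 kcal/mol, four in five from +0.4 kcal/mol to +2.2 kcal/mol; here it lies inside that range. A margin of 1.0 kcal/mol around the electronic barrier plus 1.2 kcal/mol took in at least four in five of these reactions: keep it for a further reaction. This reaction's own sum, 5.8 kcal/mol, misses the computed 6.2 kcal/mol by 0.4 kcal/mol: inside the margin.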